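Question: for the loss of carbon dioxide from `C[C@@:8]1(c2ccncc2)[CH2:9][C:1](=O)[O:2]1`, what does "the barrier" mean, and which numbers can stand for it?

Two bonds of the four-membered ring have to go. C9-C1 breaks, and C8-O2 breaks. In the drawn product `[CH2:9]=[C:8](C)c1ccncc1`, C9-C8 rises to a double bond, and in `O=[C:1]=[O:2]`, O2-C1 rises to a double bond. With labels, the step is `C[C@@:8]1(c2ccncc2)[CH2:9][C:1](=O)[O:2]1>>C[C:8](c1ccncc1)=[CH2:9].O=[C:1]=[O:2]`. There is one reactant molecule and one saddle point between it and the two fragments. How high does that saddle point lie? From which minimum is the height counted? What do other levels of theory give for the same geometries, and what does a continuum solvent do?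

A convention comes before any figure: energies are given in electronic energy at ωB97M-V/def2-TZVP//B3LYP-D3(BJ)/def2-SVP in the gas phase, unless something else is named, and a barrier is counted from the reactant at its lowest located minimum. Under that convention the ring opening has a barrier in electronic energy above the reactant at its lowest located minimum at ωB97M-V/def2-TZVP//B3LYP-D3(BJ)/def2-SVP in the gas phase that comes to 39.5 kcal/mol.

Now the starting point of the count. The path that leads back from the saddle point ends in a minimum of its own. For this step the calculation finds a barrier in electronic energy above the minimum at the reactant end of the path at ωB97M-V/def2-TZVP//B3LYP-D3(BJ)/def2-SVP in the gas phase that comes to 39.5 kcal/mol.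

Next the level of theory, on unchanged structures: with the saddle point and the minima on both sides kept as optimised at B3LYP-D3(BJ)/def2-SVP, the barrier in electronic energy above the reactant at its lowest located minimum in the gas phase comes to 33.8 kcal/mol at B3LYP-D3(BJ)/def2-SVP, 39.8 kcal/mol at M06-2X/6-311+G(d,p), 41.7 kcal/mol at ωB97X-D/def2-SVP and 39.5 kcal/mol at ωB97M-V/def2-TZVP. Each can also be quoted as a shift against the level of the geometry. For one functional, in electronic energy in the gas phase, the change from B3LYP-D3(BJ)/def2-SVP to M06-2X/6-311+G(d,p)//B3LYP-D3(BJ)/def2-SVP raises the barrier, counted from the reactant at its lowest located minimum, by 6.0 kcal/mol. For another, in electronic energy in the gas phase, the change from B3LYP-D3(BJ)/def2-SVP to ωB97X-D/def2-SVP//B3LYP-D3(BJ)/def2-SVP raises the barrier, counted from the reactant at its lowest located minimum, by 8.0 kcal/mol.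

The medium is the remaining variable, and two solvents are treated, each with two continuum models. For the aromatic solvent, going from the gas phase to a conductor-like polarizable continuum model of toluene at B3LYP-D3(BJ)/def2-SVP, in electronic energy, lowers the barrier, counted from the reactant at its lowest located minimum, by 2.1 kcal/mol. With the other model of the same solvent, going from the gas phase to the SMD (solvation model based on density) continuum model of toluene at B3LYP-D3(BJ)/def2-SVP, in electronic energy, lowers the barrier, counted from the reactant at its lowest located minimum, by 1.7 kcal/mol. For the nitrile solvent, going from the gas phase to a conductor-like polarizable continuum model of acetonitrile at B3LYP-D3(BJ)/def2-SVP, in electronic energy, lowers the barrier, counted from the reactant at its lowest located minimum, by 4.1 kcal/mol. In the density-based model of that solvent, going from the gas phase to the SMD (solvation model based on density) continuum model of acetonitrile at B3LYP-D3(BJ)/def2-SVP, in electronic energy, lowers the barrier, counted from the reactant at its lowest located minimum, by 3.6 kcal/mol.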